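Which bonds have to be made and broken in `FC[C:6](CF)=[O+:4][O-:5].CC(C)[OH:8]>>CC(C)[O:8][C:6](CF)(CF)[O:4][OH:5]`, and what is each molecule on the two sides of the arrow?

C6-O8 and O5-H8 are the new bonds on the product side, and O8-H8 is the bond that is gone. As drawn, from left to right, this step is an addition of the O-H bond of a single water or alcohol molecule across a carbonyl oxide, computed in the gas phase.

Start on the left with the carbonyl oxide `[O-:5][O+:4]=[C:6](CF)CF`. Its carbon is C6, which carries two fluoromethyl groups and a double bond to O4. O4 bears a formal positive charge, and O5, the terminal oxygen bound to O4, bears a formal negative charge. The partner is the alcohol `CC(C)[OH:8]`, in which O8 holds H8 and is attached to the carbon that bears the two methyl groups.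

The right side is one molecule, `CC(C)[O:8][C:6](CF)(CF)[O:4][OH:5]`, and it has no formal charges. C6-O4 drops to a single bond. C6 now holds four single bonds: one each to O8 and O4, and one to each of the two fluoromethyl carbons. O8 links C6 to the carbon with the two methyl groups, as an ether oxygen. The chain from C6 through O4 and O5 ends in H8, a hydroperoxide group.

A reaction energy is the difference between the separate, relaxed molecules of the two sides; all energies are electronic energies in the gas phase; the two levels differ in how the energy is computed, not in the structures: the geometries are those of B3LYP-D3(BJ)/def2-SVP.

This step's reaction energy is -44.9 kcal/mol at B3LYP/def2-SVP and -50.6 kcal/mol at B3LYP-D3(BJ)/def2-SVP; that is a shift of -5.7 kcal/mol.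

Among the 124 steps counted for this class, the shift has a median of -4.9 kcal/mol, eight of ten from -6.9 kcal/mol to -2.9 kcal/mol; this step is among those counted and lies inside that span.

For a further step of this class, the reaction energy at B3LYP-D3(BJ)/def2-SVP is estimated as the one at B3LYP/def2-SVP less 4.9 kcal/mol, allowing 2.0 kcal/mol, that span's farthest reach from its median; such a margin covers the move from one level to the other and says nothing of the error left at the second.

For this step the rule yields -44.9 kcal/mol less 4.9 kcal/mol, that is -49.8 kcal/mol; at B3LYP-D3(BJ)/def2-SVP the calculation gives -50.6 kcal/mol; the difference, 0.8 kcal/mol, is inside the margin; taken over unchanged, the value at B3LYP/def2-SVP would lie 5.7 kcal/mol from the one at B3LYP-D3(BJ)/def2-SVP.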